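As drawn, the two reactions share one molecule, `[O:8]=[C:2]=[CH:6][C:5](=[O:9])c1ccccc1`, and differ in the aldehyde that meets it. The isopropyl member uses `CC(C)[CH:10]=[O:1]`, and the methoxycarbonyl member uses `COC(=O)[CH:10]=[O:1]`. In the shared molecule, C5 bears a phenyl ring and the oxygen O9, C6 stands between C5 and C2, and C2 carries O8. In each aldehyde, C10 is the carbonyl carbon and O1 its oxygen, and the varied group sits directly on C10, an atom that gains a bond. For the isopropyl member the whole change reads `c1ccc([C:5]([CH:6]=[C:2]=[O:8])=[O:9])cc1.CC(C)[CH:10]=[O:1]>>CC(C)[C@@H:10]1[O:9][C:5](c2ccccc2)=[CH:6][C:2](=[O:8])[O:1]1`. O9-C10 forms and C2-O1 forms. C5-C6 rises to a double bond, while O9-C5, C6-C2 and C10-O1 each drop to a single bond. The product, `CC(C)[C@H]1OC(=O)C=C(c2ccccc2)O1` in this member, is drawn with a six-membered ring.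

From the structures alone, one would expect the group on C10 to matter. The forecaster reasoned that the isopropyl group would leave C10 a poor acceptor of electrons and would stand in the way of O9. The methoxycarbonyl group was expected to leave C10 strongly electron-poor, so that the bond to O9 would form with less resistance. It reasoned that the loss in donor strength at O1 would weigh less than the gain at C10. The forecaster concluded that the methoxycarbonyl member would have the lower barrier by a clear gap.

Energies are given in electronic energy at ωB97M-V/def2-TZVP//B3LYP-D3(BJ)/def2-SVP in the gas phase, unless something else is named, and a barrier is counted from the separated molecules. On the ranking of the two members, the blind forecast that the methoxycarbonyl member would have the lower barrier does not hold: the barrier in electronic energy above the separated molecules at ωB97M-V/def2-TZVP//B3LYP-D3(BJ)/def2-SVP in the gas phase for the isopropyl member, 2.4 kcal/mol, is lower than that for the methoxycarbonyl member, 4.5 kcal/mol. The blind forecast of 4.0 kcal/mol for the gap by which the methoxycarbonyl member would lie below the other, both barriers taken in electronic energy above the separated molecules at ωB97M-V/def2-TZVP//B3LYP-D3(BJ)/def2-SVP in the gas phase, came out 6.1 kcal/mol too large. Put directly, the barrier in electronic energy above the separated molecules at ωB97M-V/def2-TZVP//B3LYP-D3(BJ)/def2-SVP in the gas phase of the isopropyl member lies 2.1 kcal/mol below that of the methoxycarbonyl member.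

The transition states come next, and two members can speak for this pair alone. By bond order is meant the Wiberg bond order in the IAO basis, at B3LYP-D3(BJ)/def2-SVP. Turning to the saddle points themselves, the transition state is early in both members. The varied group stands on C10. For O9-C10, the new bond at that atom, the share of its change in bond order that O9-C10 has made at the transition state of the methoxycarbonyl member, 21%, is larger than that at the transition state of the isopropyl member, 11%. The other forming bond is C2-O1, and there the share of its change in bond order that C2-O1 has made at the transition state of the methoxycarbonyl member, 21%, and that at the transition state of the isopropyl member, 18%, are about the same. Over both forming bonds, the mean share of their change in bond order that the two forming bonds have made at the transition state of the isopropyl member, 14%, is smaller than that at the transition state of the methoxycarbonyl member, 21%. At the transition state of the methoxycarbonyl member, O9-C10 and C2-O1 are about equally far along. On how evenly the bonds change, the synchronicity at the transition state of the isopropyl member, 0.75, is smaller than that at the transition state of the methoxycarbonyl member, 0.99.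

The end of the step is the remaining point of comparison, and there the reaction energy in electronic energy between the separate, relaxed molecules of the two sides at ωB97M-V/def2-TZVP//B3LYP-D3(BJ)/def2-SVP in the gas phase for the methoxycarbonyl member, -33.5 kcal/mol, and that for the isopropyl member, -33.4 kcal/mol, are about the same. Beside the barriers above stands a second pair: the barrier in electronic energy above the separated molecules at B3LYP-D3(BJ)/def2-SVP in the gas phase for the methoxycarbonyl member, -1.8 kcal/mol, and that for the isopropyl member, -2.4 kcal/mol, are about the same.

Does the progress of O9-C10 at the transition state go along with the barrier in this pair?

In this pair the lower barrier in electronic energy above the separated molecules at ωB97M-V/def2-TZVP//B3LYP-D3(BJ)/def2-SVP in the gas phase goes with the smaller share of its change in bond order that O9-C10 has made at the transition state.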